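Reading the drawing of `CN(C)C(=O)[C@@H]1C[C@:1]2(C)[N:6]=[CH:7][C@H:9]1[N:5]=[N:2]2>>CN(C)C(=O)[C@@H]1C[C:1](C)=[N:6][CH:7]=[CH:9]1.[N:5]#[N:2]`: C1 carries a methyl group and a methylene neighbour, C9 carries a hydrogen, and the ring carbon next to C9 carries a dimethylamide group. The step drawn here, read from left to right, is a retro-Diels-Alder loss of dinitrogen from the bicyclic adduct of an azine and an alkene. In the reactant, C1 and C9 are the two bridgeheads, joined by three two-atom bridges: doubly bonded N2 and N5, doubly bonded N6 and C7, and the methylene with the amide-bearing carbon. Each pair of bridges makes a six-membered ring. C1 is bonded to N2 and N6, and C9 to N5 and C7. Two bonds break: C1-N2 and N5-C9. N2 and N5 leave as dinitrogen, and N2-N5 rises to a triple bond. C7-N6 drops to a single bond, while C1-N6 and C9-C7 each rise to a double bond. The other product, `C[C:1]1=[N:6][CH:7]=[CH:9][C@H](C(=O)N(C)C)C1`, is a six-membered ring with one nitrogen. C1 now bears the methyl group and two ring neighbours, and C9 one hydrogen and two ring neighbours. Barriers from the reactant at its lowest located minimum, in electronic energy, in the gas phase, on geometries optimised at B3LYP-D3(BJ)/def2-SVP. From M06-2X/def2-TZVP to ωB97M-V/def2-TZVP this step's barrier goes from 10.9 kcal/mol to 12.0 kcal/mol: by +1.1 kcal/mol. Its class, 376 steps computed alike, has a median of +1.3 kcal/mol for that change, with eight of ten from +1.2 kcal/mol to +1.5 kcal/mol: this step lies under the lower end of that span. For a next step of this class computed alike, add the class's median to its barrier at M06-2X/def2-TZVP and allow 0.2 kcal/mol either way for the barrier at ωB97M-V/def2-TZVP: in the class itself that held for eight of ten or more of the steps. This step's own barriers, 10.9 kcal/mol at M06-2X/def2-TZVP and 12.0 kcal/mol at ωB97M-V/def2-TZVP, differ by 1.1 kcal/mol; the class's median added gives a sum of 12.2 kcal/mol, 0.2 kcal/mol away: within the allowance; the allowance is the longer of the span's two sides from the median, so a step beyond the end nearer the median can still lie within the allowance. The 376 steps counted include this step.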